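Notes for later, one step only: `[CH3:9][C:3](C)([O:6][C:4](=[O:5])N1[C@@H](NC(=O)C)[C@H]([C@H]([C@@H](C(O)=O)C1)O)O)C>>[C@H]1([C@H](O)[C@H](O)[C@@H](N([C:4](=[O:6])[OH:5])C1)NC(=O)C)C(O)=O.C[C:3](=[CH2:9])C`.

The forecaster pictured a cyclic transition state on seeing these structures. It reasoned that the carbonyl oxygen O5 would act as an internal base and take H9 from the methyl carbon C9. It expected O6-C3 to stretch far ahead of the proton transfer because the tertiary carbon should stabilise positive charge. The forecaster pictured the transition state as a tight ion pair between a tert-butyl cation and a carbamate anion. It reasoned that the methyl hydrogens of that developing cation would be very acidic. It expected the cation to hand a proton to O5 only after that.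

On the height of the step, the forecaster argued that the ring nitrogen would donate into the carbonyl group and make O5 more basic than the carbonyl oxygen of a simple ester. It expected this to lower the barrier somewhat against a tert-butyl ester. It judged the carbamate anion a slightly poorer leaving group, but it thought the gain in basicity at O5 should matter more. It assumed that the hydroxyl, acetamido and carboxyl substituents would slightly reduce the donation. The forecaster reasoned that nothing would stabilise the charge separation in the gas phase. It expected the entropy change at the cyclic transition state to be small, since loosening of the breaking bond should offset the loss of methyl rotation. It concluded that the free energy barrier should lie close to the electronic one, and it named a figure.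

On the proton, the forecaster reasoned that a strong base and a strongly acidic methyl group would meet late in the heterolysis. It expected H9 to sit roughly central between C9 and O5, and it guessed a length for each of the two bonds.

Back to the drawing. The drawing shows a loss of isobutene from a tert-butyl carbamate. C4 sits on the ring nitrogen, with O5 as its carbonyl oxygen and O6 joined to C3 of the tert-butyl group. C9 is one of the three methyl carbons on C3. Left to right, O5-H9 forms, O6-C3 and C9-H9 break, C4-O5 falls to a single bond, and C4-O6 and C3-C9 each rise to a double bond.

Both energies and geometries rest on a neural network potential named OrbMol v2. The potential stands in for ωB97M-V/def2-TZVPD. Each electronic energy carries a correction from a small network taught on like steps at the potential's target DFT level. Values are gas-phase free energy (298 K, 1 atm, low modes treated after Grimme), counted from the reactant-side minimum. The step comes with a 7.4 kcal/mol reaction energy between the minima at either end, where the products remain together as one complex. The climb comes out as a 36.0 kcal/mol barrier. The blind forecast of 36.0 kcal/mol for the barrier came out right to the printed digit. A single initial conformer underlies the barrier.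

Now the geometry. The Wiberg bond orders are those of GFN2-xTB. Take O6-C3: the reactant has O6-C3 measuring 1.47 Å at the reactant end, and the saddle point has O6-C3 measuring 2.17 Å at the saddle point. The heavy-atom framework at the transition state carries a bond order of 0.21 for O6-C3, a bond order of 1.36 for C4-O5 and a bond order of 1.43 for C4-O6. Beside them stands a bond order of 1.35 for C3-C9.

Now H9, between its two partners. The saddle point carries a bond order of 0.27 for O5-H9 and a bond order of 0.54 for C9-H9. On the oxygen side, the product has an O5-H9 distance of 0.98 Å at the product end, and the saddle point has O5-H9 of length 1.40 Å in the transition structure. The forecast of 1.30 Å for O5-H9 turned out 0.10 Å too short. On the carbon side, the reactant has C9-H9 at 1.09 Å at the path's reactant end, and the saddle point has C9-H9 of length 1.25 Å in the transition state. The forecast of 1.32 Å for C9-H9 was 0.07 Å too long. The correction enters the electronic energy only, and the thermal terms are the potential's own.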